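The forecaster had the drawing, the bonds that change, the level and the medium to work from, and it had no number of the calculation. The drawing is this: `CCOC(=O)/[C:9]([C:8](C)=[O:2])=[C:3](\C)[CH3:7]>>CCOC(=O)/[C:9](=[C:8](\C)[OH:2])[C:3](C)=[CH2:7]`. As drawn, from left to right, this step is a [1,5] sigmatropic shift of hydrogen from a methyl group, cis to the carbonyl group, to the oxygen of an enone or enal, giving a dienol.

Read the left side from the middle outward. C9 carries the ester group and is double-bonded to C3, and it also holds C8, the carbonyl carbon of the acetyl group, with O2 on it. C3 carries two methyl groups, and C7 is the one that gives up H7. So H7-C7 breaks and H7-O2 forms. In the same step C7-C3 and C9-C8 rise to double bonds, while C3-C9 and C8-O2 drop to single bonds. On the right side C7 is a methylene end and O2 holds the former H7 as the dienol. What the drawing leaves open is how high the climb is, how long the two bonds to H7 are at the top, and where along the path the top comes.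

The forecaster reasoned that the strong methyl carbon-hydrogen bond would make the shift hard going. It reasoned that the ester and acetyl groups should ease the barrier somewhat through conjugation with the double bond. The forecaster guessed a figure for the barrier from these two points. The forecaster reasoned that the dienol should lie above the reactant. It reasoned that an uphill step should have a late transition state, with H7 already close to O2 and H7-C7 well stretched. The forecaster guessed a length for each of those two bonds to match.

Now the calculation. The level is ωB97M-V/def2-TZVP//B3LYP-D3(BJ)/def2-SVP in the gas phase and the energies are given in free energy (low modes after Grimme, 1 atm), unless something else is named; a barrier is counted from the reactant at its lowest located minimum. Across the step the calculation finds a reaction energy of 6.8 kcal/mol in free energy (low modes after Grimme, 1 atm) between the separate, relaxed molecules of the two sides at ωB97M-V/def2-TZVP//B3LYP-D3(BJ)/def2-SVP in the gas phase. The saddle point between the two ends has a single imaginary frequency of 1598i cm-1, and the path has a single stage. Of the stretching of the two forming and breaking bonds in the imaginary mode, H7-O2 makes up 55%.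

Before the height itself, take the effect of the surroundings. Going from the gas phase to a conductor-like polarizable continuum model of acetonitrile at B3LYP-D3(BJ)/def2-SVP, in electronic energy, raises the barrier, counted from the reactant at its lowest located minimum, by 1.7 kcal/mol. Going from the gas phase to the SMD (solvation model based on density) continuum model of acetonitrile at B3LYP-D3(BJ)/def2-SVP, in electronic energy, raises the barrier, counted from the reactant at its lowest located minimum, by 1.9 kcal/mol. Going from the gas phase to a conductor-like polarizable continuum model of toluene at B3LYP-D3(BJ)/def2-SVP, in electronic energy, moves the barrier, counted from the reactant at its lowest located minimum, by 0.9 kcal/mol, which counts as about the same. Going from the gas phase to the SMD (solvation model based on density) continuum model of toluene at B3LYP-D3(BJ)/def2-SVP, in electronic energy, raises the barrier, counted from the reactant at its lowest located minimum, by 1.2 kcal/mol.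

Now for the height of the climb across the functionals. On the geometries optimised at B3LYP-D3(BJ)/def2-SVP, the saddle point's and those of the minima on both sides, the barrier in free energy (low modes after Grimme, 1 atm) above the reactant at its lowest located minimum in the gas phase comes to 21.3 kcal/mol at B3LYP-D3(BJ)/def2-SVP, 25.4 kcal/mol at B3LYP-D3(BJ)/6-31G(d), 25.4 kcal/mol at M06-2X/def2-TZVP, 19.6 kcal/mol at PBE0-D3(BJ)/def2-SVP and 25.9 kcal/mol at ωB97M-V/def2-TZVP. The blind forecast of 36.0 kcal/mol for the barrier in free energy (low modes after Grimme, 1 atm) above the reactant at its lowest located minimum at ωB97M-V/def2-TZVP//B3LYP-D3(BJ)/def2-SVP in the gas phase lies 10.1 kcal/mol over the calculated value.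

Next comes the geometry at the top, starting on the oxygen side of the moving hydrogen. The path ends with H7-O2 measuring 0.98 Å at the product end of the path, and the saddle point has H7-O2 measuring 1.27 Å at the transition state. The forecast of 1.27 Å for H7-O2 is exactly the calculated value and counts as a hit. The carbon side starts from H7-C7 measuring 1.10 Å at the reactant end of the path, and the saddle point has H7-C7 measuring 1.35 Å at the transition state. For this bond, the forecast of 1.38 Å for H7-C7 is 0.03 Å longer than the calculated value and counts as a hit.

Lengths tell only part of what a chemist wants from the structure, so the bonding comes next. The bond orders are of Wiberg's kind, in the IAO basis and the charges are IAO charges, at B3LYP-D3(BJ)/def2-SVP. The two bonds to the moving hydrogen appear as H7-O2 with a bond order of 0.39 at the transition state and H7-C7 with a bond order of 0.45. The next pair appears as C7-C3 with a bond order of 1.38 and C9-C8 with a bond order of 1.27. The remaining pair appears as C3-C9 with a bond order of 1.30 and C8-O2 with a bond order of 1.47. The charge on the moving hydrogen runs from 0.16 e on H7 at the reactant end of the path to 0.27 e on H7 at the transition state. The carbon it leaves runs from -0.39 e on C7 at the reactant end of the path to -0.45 e on C7 at the transition state, and the oxygen it reaches runs from -0.42 e on O2 at the reactant end of the path to -0.41 e on O2 at the transition state.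

How far have the bonds come at the top? H7-O2 has covered 48% of the way to its product bond order, and H7-C7 has covered 53% of the way to its product bond order. The two forming and breaking bonds have made 51% of their change in bond order on average, with a synchronicity of 0.95 at the transition state. As for the place of the saddle point along the path, the blind forecast that the transition state would be late does not hold: the transition state is central.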